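Question: for the step drawn below, which bonds change between which atoms, and how far does its barrier depend on the method of calculation?

The reaction as drawn is `CCO[CH2:1][C:5][N:7](C)C>>CCO/[CH:1]=[CH:5]\[N:7](C)C`. As drawn, from left to right, this step is a 1,2-shift of hydrogen in a singlet carbene.

Each reacting carbon carries a heteroatom group. In the reactant `CCO[CH2:1][C:5][N:7](C)C`, C5 is the carbene carbon. It has two neighbours: C1 and N7, the nitrogen of a dimethylamino group. N7 bears two methyl groups and stands directly on C5. C1, the carbon next to the carbene centre, is a methylene carbon with two hydrogens, one of them H1, and it also bears an ethoxy group through the oxygen. The reacting carbons therefore have different heteroatom neighbours: oxygen on C1 and nitrogen on C5. The ethyl group on that oxygen and the two methyl groups on N7 stand away from the reacting atoms. The drawing is an open chain and holds no ring.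

The atom that moves is H1, which travels between the two neighbouring carbons. H1-C1 breaks and H1-C5 forms, and these are the two bonds that the drawing shows being broken and made. C1-C5 rises to a double bond. What is new in the product `CCO/[CH:1]=[CH:5]\[N:7](C)C` is this double bond and the hydrogen on C5. C1 now bears the ethoxy group and one hydrogen, and C5 bears the dimethylamino group and the former H1, with the two heteroatom groups drawn cis across the double bond.

Geometries from B3LYP-D3(BJ)/def2-SVP; on them electronic energies in the gas phase, barriers from the reactant at its lowest located minimum. -0.1 kcal/mol: by so much this step's barrier moves from B3LYP/def2-SVP, 23.0 kcal/mol, to B3LYP-D3(BJ)/def2-SVP, 22.9 kcal/mol. In its class, 117 steps computed alike, the same change comes to +0.3 kcal/mol in the median and to between 0.0 kcal/mol and +1.3 kcal/mol in eight of ten: this step lies under the lower end of that span. A small median move, +0.3 kcal/mol: what counts on a next step of this class computed alike is the allowance, 1.0 kcal/mol around the barrier at B3LYP/def2-SVP with the median added: it held in eight of ten or more of these steps. For this step too the sum came within the allowance: 23.3 kcal/mol, 0.4 kcal/mol from its barrier at B3LYP-D3(BJ)/def2-SVP; that allowance is the span's longer side: a step can lie beyond the nearer end of the span and within the allowance; with nothing added the two barriers lie 0.1 kcal/mol apart; this step is one of the 117 steps counted.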